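`CC(C)c1cc[c:2](-[c:1]2[n:6][o:4][c:9](=O)[o:8]2)o1`

The furan ring of the reactant carries an isopropyl group at one carbon beside the ring oxygen. The other such carbon, C2, carries the five-membered ring of C1, N6, O4, C9 and O8. In that ring C1 stands between N6 and O8, and C9, between O4 and O8, bears a carbonyl oxygen outside the ring. The step is drawn as `CC(C)c1cc[c:2](-[c:1]2[n:6][o:4][c:9](=O)[o:8]2)o1>>CC(C)c1cc[c:2]([N:6]=[C:1]=[O:8])o1.O=[C:9]=[O:4]`. Read across the arrow, C2-N6 forms as a new bond, while C2-C1, N6-O4 and C9-O8 break. C1-O8 rises to a double bond in the isocyanate, and O4-C9 rises to a double bond in the carbon dioxide. The step drawn here, read from left to right, is a loss of carbon dioxide from a dioxazolone to an isocyanate (the Lossen type).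

The drawn structures leave the energy open. How high is the saddle point between the two sides, and how far does that figure depend on the level used to evaluate it? The saddle point and the minima on both sides were optimised at B3LYP-D3(BJ)/def2-SVP in the gas phase, and every other level here is a single point on those geometries. Unless something else is named, an energy here is an electronic energy at B3LYP-D3(BJ)/def2-SVP in the gas phase and a barrier is counted from the reactant at its lowest located minimum.

Which way does each change of level take the barrier, and by how much? The single points on the other basis set come to begin with. In the calculation, in electronic energy in the gas phase, the change from B3LYP-D3(BJ)/def2-SVP to B3LYP/6-31G(d)//B3LYP-D3(BJ)/def2-SVP lowers the barrier, counted from the reactant at its lowest located minimum, by 1.2 kcal/mol (this shift includes the effect of dropping the dispersion correction). For the next level on that basis set, in electronic energy in the gas phase, the change from B3LYP-D3(BJ)/def2-SVP to B3LYP-D3(BJ)/6-31G(d)//B3LYP-D3(BJ)/def2-SVP lowers the barrier, counted from the reactant at its lowest located minimum, by 1.4 kcal/mol. Two further single points keep the basis set of the geometry and change the functional. Taking them in turn, in electronic energy in the gas phase, the change from B3LYP-D3(BJ)/def2-SVP to PBE0-D3(BJ)/def2-SVP//B3LYP-D3(BJ)/def2-SVP raises the barrier, counted from the reactant at its lowest located minimum, by 6.8 kcal/mol. For the second, in electronic energy in the gas phase, the change from B3LYP-D3(BJ)/def2-SVP to ωB97X-D/def2-SVP//B3LYP-D3(BJ)/def2-SVP raises the barrier, counted from the reactant at its lowest located minimum, by 7.5 kcal/mol.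

The barriers themselves remain to be stated. As computed, with the saddle point and the minima on both sides kept as optimised at B3LYP-D3(BJ)/def2-SVP, the barrier in electronic energy above the reactant at its lowest located minimum in the gas phase comes to 39.6 kcal/mol at B3LYP-D3(BJ)/def2-SVP, 38.4 kcal/mol at B3LYP/6-31G(d), 38.2 kcal/mol at B3LYP-D3(BJ)/6-31G(d), 46.4 kcal/mol at PBE0-D3(BJ)/def2-SVP and 47.1 kcal/mol at ωB97X-D/def2-SVP.

How far apart do the two sides of the step lie at each level? The calculation yields a reaction energy of -42.1 kcal/mol between the separate, relaxed molecules of the two sides, in electronic energy at B3LYP-D3(BJ)/def2-SVP in the gas phase. In the same order of levels, the single points on the other basis set give a reaction energy of -39.9 kcal/mol between the separate, relaxed molecules of the two sides, in electronic energy at B3LYP/6-31G(d)//B3LYP-D3(BJ)/def2-SVP in the gas phase and a reaction energy of -36.6 kcal/mol between the separate, relaxed molecules of the two sides, in electronic energy at B3LYP-D3(BJ)/6-31G(d)//B3LYP-D3(BJ)/def2-SVP in the gas phase. The two remaining levels give a reaction energy of -37.0 kcal/mol between the separate, relaxed molecules of the two sides, in electronic energy at PBE0-D3(BJ)/def2-SVP//B3LYP-D3(BJ)/def2-SVP in the gas phase and a reaction energy of -41.3 kcal/mol between the separate, relaxed molecules of the two sides, in electronic energy at ωB97X-D/def2-SVP//B3LYP-D3(BJ)/def2-SVP in the gas phase.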